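Let me read the drawing. `[CH:4]1=[CH:7][C@H:1](c2ccoc2)[N:3]=[N:8][CH2:2]1` and `[CH:4]1=[CH:7][C@@H:1](C2CC2)[N:3]=[N:8][CH2:2]1` share one ring of six atoms: C1, C7, C4, C2, N8 and N3. The ring holds a double bond between N3 and N8 and another between C7 and C4. C2 is a methylene carbon. C1 carries the varied group and one hydrogen. The group sits right on an atom that loses a bond: a 3-furyl group in one member, a cyclopropyl group in the other. Nothing else differs.

What must happen? C1-N3 breaks. C2-N8 breaks. N3 and N8 leave as dinitrogen. N3-N8 rises to a triple bond, C1-C7 rises to a double bond, C4-C2 rises to a double bond, and C7-C4 drops to a single bond. That leaves a diene with the group on its end, `C=C/C=C/c1ccoc1` in one case and `C=C/C=C/C1CC1` in the other.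

Now a forecast made from the structures alone. The forecaster reasoned that the group on C1 would matter through how well it stabilizes a developing pi center at that atom. The forecaster expected the 3-furyl ring to conjugate with the nascent double bond and spread the electron deficiency over its ring and oxygen. The forecaster judged the bent ring bonds of the cyclopropyl group to offer a less extensive stabilization. The forecaster expected the 3-furyl member to have the lower barrier, and it guessed a figure for the gap.

Barriers are counted from the reactant at its lowest located minimum; unless something else is named they are given in electronic energy, in the gas phase, at ωB97M-V/def2-TZVP//B3LYP-D3(BJ)/def2-SVP. The blind forecast that the 3-furyl member would have the lower barrier holds: the barrier in electronic energy above the reactant at its lowest located minimum at ωB97M-V/def2-TZVP//B3LYP-D3(BJ)/def2-SVP in the gas phase for the cyclopropyl member, 11.2 kcal/mol, is higher than that for the 3-furyl member, 9.3 kcal/mol. As to the size of that difference, the blind forecast of 1.3 kcal/mol for the gap by which the 3-furyl member would lie below the other, both barriers taken in electronic energy above the reactant at its lowest located minimum at ωB97M-V/def2-TZVP//B3LYP-D3(BJ)/def2-SVP in the gas phase, came out 0.6 kcal/mol too small, which counts as a hit.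

I write down the swap itself, from the 3-furyl group to the cyclopropyl group on C1: in the calculation, the barrier in electronic energy above the reactant at its lowest located minimum at ωB97M-V/def2-TZVP//B3LYP-D3(BJ)/def2-SVP in the gas phase of the cyclopropyl member lies 1.9 kcal/mol above that of the 3-furyl member.

Now the transition states, bond by bond. The group stands on C1. The bond to ask about now is C1-N3. In the optimised structures, C1-N3 at the transition state of the 3-furyl member, 1.91 Å, is longer than that bond at the transition state of the cyclopropyl member, 1.86 Å. Then comes the other bond that breaks, at the methylene carbon. C2-N8 at the transition state of the 3-furyl member, 1.69 Å, is shorter than that bond at the transition state of the cyclopropyl member, 1.77 Å. I set the two distances side by side inside each member. C2-N8 at the transition state of the 3-furyl member, 1.69 Å, is shorter than C1-N3, 1.91 Å. C1-N3 at the transition state of the cyclopropyl member, 1.86 Å, is longer than C2-N8, 1.77 Å.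

How far have these two bonds come, and how evenly? The bond orders are of Wiberg's kind, in the IAO basis, at B3LYP-D3(BJ)/def2-SVP. Taking the two breaking bonds as a pair, the mean share of their change in bond order that the two breaking bonds have made at the transition state of the 3-furyl member, 33%, and that at the transition state of the cyclopropyl member, 36%, are about the same. For how evenly they go, the synchronicity at the transition state of the cyclopropyl member, 0.91, is larger than that at the transition state of the 3-furyl member, 0.78. I place the saddle point on the path: the transition state is early in both members.

Where does each step end? Both members give a diene and dinitrogen. The reaction energy in electronic energy between the separate, relaxed molecules of the two sides at ωB97M-V/def2-TZVP//B3LYP-D3(BJ)/def2-SVP in the gas phase for the 3-furyl member, -42.2 kcal/mol, is lower than that for the cyclopropyl member, -38.4 kcal/mol.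

A second pair of barriers comes from the level of the geometries. The barrier in electronic energy above the reactant at its lowest located minimum at B3LYP-D3(BJ)/def2-SVP in the gas phase for the 3-furyl member, 5.8 kcal/mol, is lower than that for the cyclopropyl member, 7.7 kcal/mol.

Does the barrier go along with the C2-N8 distance at the transition state?

In this pair the lower barrier in electronic energy above the reactant at its lowest located minimum at ωB97M-V/def2-TZVP//B3LYP-D3(BJ)/def2-SVP in the gas phase goes with the shorter C2-N8 distance at the transition state.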